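What could the forecaster see, and what was hidden from it? It saw the two drawn molecules, the product, the list of bonds that change, and the question asked. It saw no energy, no length and no bond order. The drawn reaction is `CS/[CH:9]=[CH:3]/[CH:2]=[CH2:5].O=C1OC[CH:6]=[CH:8]1>>CS[C@H:9]1[CH:3]=[CH:2][CH2:5][C@@H:8]2C(=O)OC[C@H:6]12`. To fix the names, partner A is `[CH2:5]=[CH:2]/[CH:3]=[CH:9]/SC`, which bears C2, C3, C5 and C9, and partner B is `O=C1[CH:8]=[CH:6]CO1`, which bears C6 and C8. The drawn structures show that C5-C8 forms and C9-C6 forms. They also show that C2-C3 rises to a double bond, and that C2-C5, C3-C9 and C6-C8 drop to single bonds. The methylthio group stands on C9, and C8 is the ring carbon next to the carbonyl group of partner B.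

How did the reasoning toward a barrier run? The forecaster reasoned that the carbonyl group would pull down the empty orbital of the lactone and make C6 its more electrophilic carbon. It reasoned that the methylthio group would push up the filled orbital of the diene and put the largest density on C5. The forecaster judged that pairing C5 with C8 and C9 with C6 would be an imperfect electronic pairing. The barrier was therefore expected to lie somewhat above that of an addition with ideal electronic pairing, yet still within the ordinary range for a neutral cycloaddition.

And the geometry? The forecaster expected C5-C8 to be the more advanced bond, since C5 should carry the larger coefficient and C8 could pass charge on to the carbonyl group, though this second reason is mistaken: it is attack at C6 that sends charge into the carbonyl group. It expected the difference between the two lengths to stay small, in the mistaken belief that the sulfur group on C9 should pull toward the opposite ordering, when a donor on C9 in fact favours bonding at C5 first. The forecaster pictured both bonds as still long and the diene as only partly reshaped, so that the transition state would sit midway along the path.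

What has to be known before anything else? That there is a true saddle point, and what it looks like. The optimised structure, exo and with a ring of six reacting atoms, has a single imaginary frequency of 507i cm-1. How long is the bond at the unsubstituted end of partner A? The saddle point shows a C5-C8 distance of 2.20 Å at the transition state. On this length, the forecast of 2.22 Å for C5-C8 came out 0.02 Å too long, which counts as a hit. The other new bond is the one at the carbon that bears sulfur, and there the geometry has a C9-C6 distance of 2.25 Å. The forecast of 2.31 Å for C9-C6 came out 0.06 Å too long, which counts as a hit.

Lengths alone do not say how much bonding there is, and a convention is needed for that: charges are IAO charges and bond orders are Wiberg bond orders in the IAO basis, at B3LYP-D3(BJ)/def2-SVP. By that count, the bond order of C5-C8 at the transition state, 0.37, and that of C9-C6, 0.35, are about the same. Does the motion through the saddle point involve both bonds? In the vibration, C5-C8 makes up 51% of the stretching of the two forming bonds in the imaginary mode. Along the whole route, along the path C5-C8 and C9-C6 change together.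

How high is the climb, and counted from where? The convention comes before the number: barriers are counted from the separated molecules; unless something else is named they are given in electronic energy, in the gas phase, at ωB97M-V/def2-TZVP//B3LYP-D3(BJ)/def2-SVP. A barrier can be taken apart into what it costs to reshape each molecule and what they get back from each other, and here the 18.8 kcal/mol of electronic energy to distort partner A, the 11.8 kcal/mol of electronic energy to distort partner B and the electronic interaction energy of -17.7 kcal/mol between them add up to the barrier of 12.9 kcal/mol in electronic energy above the separated molecules at B3LYP-D3(BJ)/def2-SVP in the gas phase. Which way does charge move at that point? In the analysis, partner A has given up 0.10 e of charge at the transition state. How much does the answer depend on the functional and the basis? Across the methods, on the geometries optimised at B3LYP-D3(BJ)/def2-SVP, the saddle point's and those of the minima on both sides, the barrier in electronic energy above the separated molecules in the gas phase comes to 12.9 kcal/mol at B3LYP-D3(BJ)/def2-SVP, 17.3 kcal/mol at B3LYP-D3(BJ)/def2-TZVP, 16.2 kcal/mol at M06-2X/6-311+G(d,p), 11.0 kcal/mol at PBE0-D3(BJ)/def2-SVP and 19.6 kcal/mol at ωB97M-V/def2-TZVP. For the height itself, the blind forecast of 24.0 kcal/mol for the barrier in electronic energy above the separated molecules at ωB97M-V/def2-TZVP//B3LYP-D3(BJ)/def2-SVP in the gas phase came out 4.4 kcal/mol too high.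

The remaining question is where on the path the saddle point lies. Counted in bond order, the two forming bonds have made 36% of their change in bond order on average at the transition state. As to its place, the blind forecast that the transition state would be central does not hold: the transition state is early.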